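Bonds to make and break, by label, in `C[CH:5](C)[NH:4][C@@H:8](C)[O:2]O>>[H]/[N:4]=[CH:8]\C.C[CH:5](C)[O:2]O`: C5-O2 has to be made, C5-N4 and C8-O2 have to be broken. Steps of two public data sets, computed anew, with the same pattern of forming, breaking and order-changing bonds between the same elements make up its class. The step starts from one neutral molecule and gives two. The starting molecule is a secondary amine: N4 carries one hydrogen and two carbons, C5 and C8. C5 is the central carbon of an isopropyl group, and it bears two methyl groups and one hydrogen besides N4. C8 is the stereocentre of the drawn molecule: it bears a methyl group, one hydrogen, N4 and O2. O2 is the inner oxygen of a hydroperoxy group, joined to C8 on one side and to the outer oxygen on the other, and that outer oxygen carries the hydroperoxy hydrogen. No ring stands in the drawn molecule, and no atom carries a formal charge. The isopropyl group has to leave N4 and end on O2, and O2 has to leave C8. No hydrogen changes its atom, and the oxygen-oxygen bond is drawn intact on both sides. At the saddle point the reacting atoms C5, N4, C8 and O2 form a ring of four atoms. The two products are an imine and isopropyl hydroperoxide. C8-N4 rises to a double bond, so N4 now bears its hydrogen and C8 alone, and C8 bears its methyl group and hydrogen with the stereocentre gone. C5-O2 is the new bond of the hydroperoxide, where C5 bears O2 in place of N4. Counted from the minimum at the reactant end of the path: electronic energies, gas phase, geometries from B3LYP-D3(BJ)/def2-SVP throughout. This step's barrier is 83.6 kcal/mol at B3LYP/def2-SVP and 82.4 kcal/mol at B3LYP-D3(BJ)/def2-SVP: it moves by -1.2 kcal/mol. Over 143 steps of the class, computed alike, that change has a median of -0.3 kcal/mol; its middle eight tenths run from -1.0 kcal/mol to +0.3 kcal/mol: this step lies under the lower end of that span. A small median move, -0.3 kcal/mol: what counts on a next step of this class computed alike is the allowance, 0.7 kcal/mol around the barrier at B3LYP/def2-SVP with the median added: it held in eight of ten or more of these steps. On this step itself 83.6 kcal/mol with the median added gives 83.3 kcal/mol, 0.9 kcal/mol from the 82.4 kcal/mol at B3LYP-D3(BJ)/def2-SVP: outside that allowance; without the median added the miss is 1.2 kcal/mol; this step is itself among the 143 steps counted.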